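`C=C[C:1]#[N+:8][O-:2].COC(=O)[C:4]1=[CH:6]C(=O)C=CC1=O`

Notes to self on one cycloaddition in four versions.

The dipole is the same throughout, `C=C[C:1]#[N+:8][O-:2]`: C1 carries a vinyl group and is triple-bonded to N8, which carries O2. The partner is a quinone, and its ring double bond between C4 and C6 is the one that reacts. C6 carries a hydrogen, C4 carries the group that varies, and each of the two sits next to a ring carbonyl. The labelled step for the ester case is `C=C[C:1]#[N+:8][O-:2].COC(=O)[C:4]1=[CH:6]C(=O)C=CC1=O>>C=C[C:1]1=[N:8][O:2][C@:4]2(C(=O)OC)C(=O)C=CC(=O)[C@H:6]12`.

In all four members C1-C6 forms, O2-C4 forms, C1-N8 drops to a double bond and C6-C4 drops to a single bond. C1, N8, O2, C4 and C6 end up in a five-membered ring fused to the six-membered quinone ring. The variation therefore sits directly on a reacting atom, the carbon that O2 bonds to.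

The methoxycarbonyl member `COC(=O)[C:4]1=[CH:6]C(=O)C=CC1=O` has an ester carbon on C4, with a carbonyl and a methoxy group behind it. The bromo member `O=C1C=CC(=O)[C:4](Br)=[CH:6]1`, the fluoro member `O=C1C=CC(=O)[C:4](F)=[CH:6]1` and the chloro member `O=C1C=CC(=O)[C:4](Cl)=[CH:6]1` each have a single halogen atom there. That makes two groups as drawn: one member with carbon on C4, three with a halogen on C4.

The forecaster reasoned that the dipole would donate into the empty orbital of the quinone double bond and that negative charge would gather on C4. It reasoned that the ester group would lower that orbital and spread the charge onto its own carbonyl, so the methoxycarbonyl member should have the lowest barrier. The forecaster thought that fluorine would push its lone pairs back into the double bond and repel the charge on C4, so the fluoro member should have the highest barrier. The forecaster judged that chlorine and bromine would take up the charge better, and that bromine should do this slightly better than chlorine, so the bromo member should sit just below the chloro member.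

Now, how high are the barriers? For all that comes next, energies are given in electronic energy at ωB97M-V/def2-TZVP//B3LYP-D3(BJ)/def2-SVP in the gas phase, unless something else is named, and a barrier is counted from the separated molecules.

The blind forecast that the barriers would rise in the order the methoxycarbonyl member, the bromo member, the chloro member and the fluoro member holds as far as the calculation tells them apart: in rising order of the barrier in electronic energy above the separated molecules at ωB97M-V/def2-TZVP//B3LYP-D3(BJ)/def2-SVP in the gas phase: the methoxycarbonyl member, 6.9 kcal/mol; the fluoro member, 9.5 kcal/mol, and the bromo member, 9.6 kcal/mol, and the chloro member, 9.7 kcal/mol, about the same. The calculation finds a range of 2.8 kcal/mol between the lowest and the highest value of the barrier in electronic energy above the separated molecules at ωB97M-V/def2-TZVP//B3LYP-D3(BJ)/def2-SVP in the gas phase in the series.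

Does the reaction energy move with the barrier? In the calculation, in rising order of the reaction energy in electronic energy between the separate, relaxed molecules of the two sides at ωB97M-V/def2-TZVP//B3LYP-D3(BJ)/def2-SVP in the gas phase: the fluoro member, -49.2 kcal/mol; the methoxycarbonyl member, -44.8 kcal/mol, and the chloro member, -44.0 kcal/mol, and the bromo member, -43.8 kcal/mol, about the same.

What about the two new bonds at the saddle point? In the optimised structures, in rising order of the length of C1-C6 at the transition state: the bromo member, 2.09 Å, and the methoxycarbonyl member, 2.09 Å, and the chloro member, 2.10 Å, about the same; the fluoro member, 2.14 Å. On the oxygen side, in rising order of the length of O2-C4 at the transition state: the fluoro member, 2.27 Å; the methoxycarbonyl member, 2.31 Å, and the bromo member, 2.33 Å, and the chloro member, 2.33 Å, about the same.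

Next, the bond orders. The bond orders are of Wiberg's kind, in the IAO basis, at B3LYP-D3(BJ)/def2-SVP.

Start with the ester: C1-C6 stands at 37% of its change in bond order at the transition state of the methoxycarbonyl member, and O2-C4 stands at 22% of its change in bond order. C1-C6 is further along than O2-C4 at the transition state of the methoxycarbonyl member. On the same two bonds, C1-C6 stands at 36% of its change in bond order at the transition state of the bromo member, and O2-C4 stands at 20% of its change in bond order. C1-C6 stands at 36% of its change in bond order at the transition state of the chloro member, while O2-C4 stands at 21% of its change in bond order. The remaining pair: C1-C6 stands at 33% of its change in bond order at the transition state of the fluoro member, and O2-C4 stands at 22% of its change in bond order.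

The transition state is early in all four members.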